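`C[CH:6]=[N+:9]=[N-:5].CC(C)(C)OC[C:4]#[CH:8]`

Read from the structures as drawn, the diazo carbon C6 carries a methyl group and one hydrogen, and N9 links it to the terminal nitrogen N5. On the alkyne, C8 carries a hydrogen, while C4 carries a methylene group bound to the ether oxygen of a tert-butyl ether. The reaction as drawn is `C[CH:6]=[N+:9]=[N-:5].CC(C)(C)OC[C:4]#[CH:8]>>CC(C)(C)OC[C:4]1=[CH:8][N:5]=[N:9][C@H:6]1C`. As drawn, from left to right, this step is a 1,3-dipolar cycloaddition of a diazo compound to an alkyne. C6-C4 and N5-C8 are the two new bonds. The product ring holds five atoms: C4, C8, N5, N9 and C6. C6-N9 drops to a single bond, and the triple bond C4-C8 becomes a double bond.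

From these structures the forecaster reasoned that the ether oxygen was too remote from C4 to conjugate with the triple bond or withdraw strongly. It judged the alkyne to be electronically neutral. The methyl group on C6 was thought to raise the highest occupied orbital of the dipole. The forecaster expected an addition neither especially fast nor especially slow. For the energy of the whole step, the forecaster reasoned that two new sigma bonds should replace pi bonding in a five-membered ring. It expected the saturated C6 to limit the stabilisation of the ring, and it thought the azo unit would retain some weak bonding. The forecaster still expected the product to lie clearly below the reactants.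

One convention governs the energies below: unless something else is named, barriers are counted from the separated molecules and given in electronic energy, in the gas phase, at ωB97M-V/def2-TZVP//B3LYP-D3(BJ)/def2-SVP. The height of the saddle point is the first question. The calculation finds a 13.7 kcal/mol barrier at ωB97M-V/def2-TZVP//B3LYP-D3(BJ)/def2-SVP in the gas phase, in electronic energy, above the separated molecules. On the height of this climb, the blind forecast of 21.0 kcal/mol for the barrier in electronic energy above the separated molecules at ωB97M-V/def2-TZVP//B3LYP-D3(BJ)/def2-SVP in the gas phase lies 7.3 kcal/mol over the calculated value.

One saddle point stands behind all the barriers that come next; what differs is the kind of energy. Zero-point energy comes in first, giving a 15.2 kcal/mol barrier at ωB97M-V/def2-TZVP//B3LYP-D3(BJ)/def2-SVP in the gas phase, in electronic energy with zero-point energy, above the separated molecules. Enthalpy comes next, as a 14.5 kcal/mol barrier at ωB97M-V/def2-TZVP//B3LYP-D3(BJ)/def2-SVP in the gas phase, in enthalpy, above the separated molecules. Free energy then appears with a 27.9 kcal/mol barrier at ωB97M-V/def2-TZVP//B3LYP-D3(BJ)/def2-SVP in the gas phase, in free energy (harmonic, 1 atm), above the separated molecules. Treating the low modes after Grimme turns this into a 28.5 kcal/mol barrier at ωB97M-V/def2-TZVP//B3LYP-D3(BJ)/def2-SVP in the gas phase, in free energy (low modes after Grimme, 1 atm), above the separated molecules. The standard state of a free energy names the reference at which every species is counted: for dissolved species a fixed molar concentration, for gases a fixed pressure. On the molar reference, the harmonic treatment gives a 26.0 kcal/mol barrier at ωB97M-V/def2-TZVP//B3LYP-D3(BJ)/def2-SVP in the gas phase, in free energy (harmonic, 1 M), above the separated molecules. The low-mode treatment on that reference gives a 26.6 kcal/mol barrier at ωB97M-V/def2-TZVP//B3LYP-D3(BJ)/def2-SVP in the gas phase, in free energy (low modes after Grimme, 1 M), above the separated molecules.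

What remains is where the step leads, once the ring has closed. The step ends on a reaction energy of -61.1 kcal/mol at ωB97M-V/def2-TZVP//B3LYP-D3(BJ)/def2-SVP in the gas phase, in electronic energy, between the separate, relaxed molecules of the two sides. The blind forecast of -42.0 kcal/mol for the reaction energy in electronic energy between the separate, relaxed molecules of the two sides at ωB97M-V/def2-TZVP//B3LYP-D3(BJ)/def2-SVP in the gas phase lies 19.1 kcal/mol over the calculated value. The path carries a reaction energy of -55.7 kcal/mol at ωB97M-V/def2-TZVP//B3LYP-D3(BJ)/def2-SVP in the gas phase, in electronic energy, between the minima at the two ends of the path. It also carries a reaction energy of -51.7 kcal/mol at B3LYP-D3(BJ)/def2-SVP in the gas phase, in electronic energy, between the minima at the two ends of the path.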